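Let us put on the board what the forecaster could see, and what not. It had the two drawn structures, the bonds that change, the method and the medium; it had none of the calculated numbers. The reactant is `C[C:1](C)(C[CH:3]=[O:7])[CH:9]=O`, the product `C[C:1]1(C)C[C@H:3]1[O:7][CH:9]=O`. C1 is a quaternary carbon with two methyl groups, a formyl group through C9, and a methylene group that links it to the second aldehyde, C3 and O7. In the product C1, that methylene carbon and C3 make a three-membered ring, and O7 bears the formyl group as a formate ester. So three bonds are at stake between the two pictures: C1-C9 breaks, C9-O7 forms, C1-C3 forms. The four reacting atoms C1, C3, O7 and C9 form a ring of four at the transition state.

Now the reasoning from the structures alone. The forecaster reasoned that nothing in the reactant is charged or strongly polarised, so that no electronic driving force would bring the barrier down. It pictured a compact arrangement in which C9 would be bonded weakly to both C1 and O7 while C1 and C3 would be drawing near each other. Such a many-centre arrangement was expected to be costly, and the new three-membered ring was expected to add a cost that the new carbon-oxygen bond and the ester would repay only in part. The forecaster thought that the two methyl groups would help somewhat by stabilising radical or cationic character at C1. It concluded that the barrier should stand above anything thermally accessible. For the geometry, the forecaster expected the new C1-C3 bond to be still long and the new C9-O7 bond to be partly formed. The forecaster reasoned that the breaking bond and the two forming bonds would progress in step, so that the transition state should be central.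

We turn to the saddle point itself, geometry before energy. The calculation gives lengths of 1.86 Å for C1-C3 and 1.82 Å for C9-O7 and 2.17 Å for C1-C9 at the transition state. Before we speak of bond orders we fix what they mean: the charges are IAO charges and the bond orders are of Wiberg's kind, in the IAO basis, at B3LYP-D3(BJ)/def2-SVP on the data set's geometries. The calculation then gives C1-C9 with a bond order of 0.32 at the transition state, and on the two new bonds the bond order of C1-C3 at the transition state, 0.42, and that of C9-O7, 0.41, are about the same. The carbonyl bond of the second aldehyde appears as C3-O7 with a bond order of 1.21 at the transition state. On how far each has come: C1-C9 stands at 67% of its change in bond order, C1-C3 stands at 44% of its change in bond order, and C9-O7 stands at 35% of its change in bond order. For the formyl carbon and its two partners, at the transition state, C1-C9 is further along than C9-O7. As an average, on average the three forming and breaking bonds stand at 49% of their change in bond order at the transition state.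

Next the question of height, and a word on convention comes with it: barriers are counted from the reactant as the data set optimised it on its own; unless something else is named they are given in electronic energy, in the gas phase, at B3LYP-D3/TZVP. Bond orders and charges are ours, at B3LYP-D3(BJ)/def2-SVP on the geometries of the RGD1 data set; the energies are that set's own, at B3LYP-D3/TZVP; the set assigned the saddle point to this reaction with a trained classifier, and it reports no path followed from it at a DFT level. For the forward step the calculation gives a barrier in electronic energy at B3LYP-D3/TZVP in the gas phase (above the reactant as the data set optimised it on its own) that comes to 70.3 kcal/mol. Between the two sides it gives a reaction energy of 8.7 kcal/mol in electronic energy at B3LYP-D3/TZVP in the gas phase (between the molecules of the two sides, each as the data set optimised it on its own). For the way back it gives a reverse barrier of 61.7 kcal/mol in electronic energy at B3LYP-D3/TZVP in the gas phase (above the product as the data set optimised it on its own).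

Now we go down the board item by item. On the barrier: the blind forecast of 55.0 kcal/mol for the barrier in electronic energy at B3LYP-D3/TZVP in the gas phase (above the reactant as the data set optimised it on its own) was 15.3 kcal/mol too low. On the ring-closing bond: the blind forecast of 2.10 Å for C1-C3 at the transition state was 0.24 Å too long. On the bond from the formyl carbon to oxygen: the forecast of 1.95 Å for C9-O7 was 0.13 Å too long, which counts as a hit. On the position of the transition state: the blind forecast that the transition state would be central holds: this is a central transition state.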